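`O=[c:1]1[o:7][c:2](-c2ccccc2Cl)[n:5][s:9]1>>O=[C:1]=[O:7].Clc1ccccc1[C:2]#[N+:5][S-:9]`

`COc1ccc(-[c:2]2[n:5][s:9][c:1](=O)[o:7]2)cc1>>COc1ccc([C:2]#[N+:5][S-:9])cc1.O=[C:1]=[O:7]`

The two reactions shown share their class: either one, taken from left to right as drawn, is a loss of carbon dioxide from a 1,3,4-oxathiazol-2-one to a nitrile sulfide.

Both reactions start from the same five-membered ring, closed by C1, O7, C2, N5 and S9, with an exocyclic oxygen double-bonded to C1. The left-hand side of each holds that one ring compound, with an aryl group on C2. The right-hand side holds two molecules: carbon dioxide, made up of C1, O7 and the exocyclic oxygen, and a nitrile sulfide, an open chain running from the aryl group through C2 and N5 to S9. Two ring bonds break, C2-O7 and S9-C1. No new pair of atoms is joined. Two bonds that stay carry extra bonding on the right-hand side: C1-O7 rises to a double bond, and C2-N5 is drawn as a triple bond, with a formal plus charge on N5 and a formal minus charge on S9. The one thing changed between the members is the aryl group. In the 2-chlorophenyl member, chlorine stands on the ring carbon next to the one bonded to C2. In the 4-methoxyphenyl member, a methoxy group stands on the ring carbon opposite that one. On both sides of each reaction the aryl group sits directly on C2, an atom whose bonds change, and the chlorine and the methoxy group sit further off.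

Lower means further towards the negative; at 1.0 kcal/mol or less apart, two reaction energies are too close to call; the same structures, those optimised in the gas phase, are used in both media; for both members the reaction energy is taken between the separate, relaxed molecules of the two sides, right-hand side less left-hand side; the reaction energies compared are electronic ones, from the single level B3LYP-D3(BJ)/def2-SVP.

Taken in the gas phase, the reaction energy is 10.4 kcal/mol in the 2-chlorophenyl member's case and 14.8 kcal/mol in the 4-methoxyphenyl member's: the 2-chlorophenyl member is lower in reaction energy by 4.4 kcal/mol.

The 2-chlorophenyl member has a reaction energy of 8.6 kcal/mol in a conductor-like polarizable continuum model of acetonitrile, the 4-methoxyphenyl member one of 11.9 kcal/mol: the 2-chlorophenyl member is lower in reaction energy by 3.3 kcal/mol.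

On paper, the 4-methoxyphenyl member's reaction forwards and the 2-chlorophenyl member's backwards add up to an exchange, whose energy is the 4-methoxyphenyl member's reaction energy less the 2-chlorophenyl member's.

Between the gas phase and the conductor-like model of acetonitrile the shifts in reaction energy are -1.8 kcal/mol for the 2-chlorophenyl member, -2.9 kcal/mol for the 4-methoxyphenyl member; the difference reads +4.4 kcal/mol in the gas phase and +3.3 kcal/mol in the conductor-like model of acetonitrile and so changes by 1.1 kcal/mol.

In this class, where 189 pairs of 157 reactions are counted, the median shift of a reaction energy is 2.4 kcal/mol in size, the median change of a difference 0.3 kcal/mol; eight in ten differences change by 0.8 kcal/mol or less; a lower member can be named in the gas phase in 50 pairs: in the conductor-like model of acetonitrile the same member is lower in 33, the other in none, and the call is too close in 17; that count includes this pair.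

Given a further pair from this class, the difference in the gas phase is kept as the estimate in the conductor-like model of acetonitrile, with 0.8 kcal/mol either way covering eight cases out of ten; the ranking is kept in 33 of 50 ranked pairs; one reaction energy alone shifts by 2.4 kcal/mol in the median, at least double the 0.3 kcal/mol of a difference; the 0.8 kcal/mol reflects how the differences scatter, not how accurate the continuum model is.

Held against that rule, this pair's difference changes by 1.1 kcal/mol, outside the rule's 0.8 kcal/mol; the ranking is the same both times: the 2-chlorophenyl member lies lower in the gas phase and in the conductor-like model of acetonitrile.

How often such an estimate holds was counted on some computed cases of the class; for further cases it may hold less often.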